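Look at the reactant with me, `[H]/N=C1/N[C:7]2(C)[O:3][N:5]12`, and read what sits around the labelled atoms. C7, O3 and N5 make a three-membered ring. C7 carries a methyl group and a ring nitrogen that bears a hydrogen. N5 is joined to the carbon that holds the exocyclic imine, so the small ring shares its C7-N5 edge with a four-membered ring. Now the product, `[H]/N=C1/N[C:7](C)=[N+:5]1[O-:3]`. What is different? C7-O3 breaks. C7-N5 rises to a double bond. N5 is drawn with a positive formal charge and O3 with a negative one, and O3 stays attached to N5 alone.

What would you say from the drawings, with no number at hand? A forecaster who saw only the structures reasoned that a single bond is cleaved and nothing else forms, so the path should run in one stage through one transition state. The forecaster argued that opening the small fused ring should push the step along. It reasoned that the neighbouring ring nitrogen could donate toward C7 as positive character builds there, and that this should reduce the climb. The forecaster thought that the four-membered ring remaining in the product would leave some cost standing, and it expected a barrier of middling height. On position, the forecaster judged that a step running to lower energy should not have a late saddle point, and it guessed a central one.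

Now we walk the path itself, and you need two conventions. On energies, what follows is electronic energy at B3LYP-D3(BJ)/def2-SVP in the gas phase wherever nothing else is named, with each barrier counted from the minimum at the reactant end of the path. On bonding, by bond order is meant the Wiberg bond order in the IAO basis, by charge the IAO charge.

Where do you look? At the one bond that has to go, the link from C7 to O3. Keep your eye on its length and its bond order partway along: at 47% of the stretch of the path in which the bonds change the electronic energy at B3LYP-D3(BJ)/def2-SVP in the gas phase is 18.8 kcal/mol above the minimum at the reactant end of the path, with C7-O3 at 1.70 Å (bond order 0.69).

Move on toward the end of that stretch and ask the same two things of the same bond. There, at 97% of that stretch the energy is 32.5 kcal/mol, with C7-O3 at 2.00 Å (bond order 0.40).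

How many stages does the walk have? The blind forecast that the path would run in one stage holds: the path has a single stage.

Where does the top of the hill stand? As to its position, the forecast that the transition state would be central does not hold: judged by how far the bond changes have come, the transition state is late.

How high is that top? The path's own level yields a barrier of 34.2 kcal/mol in electronic energy above the minimum at the reactant end of the path at B3LYP-D3(BJ)/def2-SVP in the gas phase. A single-point energy on the same geometries gives a barrier of 36.8 kcal/mol in electronic energy above the minimum at the reactant end of the path at ωB97M-V/def2-TZVP//B3LYP-D3(BJ)/def2-SVP in the gas phase. For the height, then: the blind forecast of 20.0 kcal/mol for the barrier in electronic energy above the minimum at the reactant end of the path at B3LYP-D3(BJ)/def2-SVP in the gas phase was 14.2 kcal/mol too low.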